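How high is the barrier when this azide meets this alkyne, and what does the transition state look like?

On seeing `Clc1ccccc1[N:5]=[N+:9]=[N-:8].CC(=O)[C:3]#[CH:2]>>CC(=O)[c:3]1[n:8][n:9][n:5](-c2ccccc2Cl)[cH:2]1`, the forecaster reasoned that the acetyl group would draw electron density out of the alkyne. The step drawn here, read from left to right, is a 1,3-dipolar cycloaddition of an azide to an alkyne. Partner A is `[N-:8]=[N+:9]=[N:5]c1ccccc1Cl`, which bears N5, N8 and N9, and partner B is `[CH:2]#[C:3]C(C)=O`, which bears C2 and C3.

Before we follow that reasoning, read the drawing with me. N5 carries the ring with the ortho chlorine, C3 carries the acetyl group, and C2 carries a hydrogen. In the azide as drawn, N5-N9 and N9-N8 are double bonds, N9 has a formal positive charge and N8 a formal negative charge. C2-C3 is drawn as a triple bond. The new bonds are N5-C2 and N8-C3, and a ring of five atoms closes.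

Now back to the forecaster's line of thought. It expected C2 to be the electron-poor end of the alkyne, with the larger coefficient in the empty orbital. Partner A was thought to be moderately electron-rich, and N5 was expected to carry the larger occupied-orbital coefficient. The forecaster reasoned that N5 and C2 would make the matched pair. It expected N5-C2 to be the shorter of the two forming bonds at the transition state. The forecaster expected N8-C3 to be the longer one, since it would form at the acetyl-bearing carbon with mismatched coefficients. Both forming bonds were expected to stay partly developed and still well short of their final lengths, which would make the transition state early. On the energy, the forecaster argued that the azide would have to bend and the alkyne would have to distort before bonding paid off. The forecaster concluded that the electron-poor alkyne should bring the barrier down somewhat.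

Let us now take the calculation one question at a time, starting with geometry. The reacting atoms N5, N9, N8, C3 and C2 form a ring of five atoms at the saddle point. The optimised structure has N5-C2 at 2.08 Å at the transition state. The forecast of 2.15 Å for N5-C2 came out 0.07 Å too long, which counts as a hit. The other new bond stands at N8-C3 at 2.25 Å; the forecast of 2.35 Å for N8-C3 came out 0.10 Å too long, which counts as a hit. Side by side, N8-C3 at the transition state, 2.25 Å, is longer than N5-C2, 2.08 Å. For comparison, the finished ring has N5-C2 at 1.36 Å at the product end of the path and N8-C3 at 1.37 Å.

Lengths tell only part of the story, so we turn to bonding. By bond order is meant the Wiberg bond order in the IAO basis, by charge the IAO charge, at B3LYP-D3(BJ)/def2-SVP. The new bonds show an N5-C2 bond order of 0.32 at the transition state and an N8-C3 bond order of 0.27. Inside the two partners, the saddle point has an N5-N9 bond order of 1.40, an N9-N8 bond order of 2.16 and a C2-C3 bond order of 2.49. Put as progress, N5-C2 stands at 25% of its change in bond order, and N8-C3 stands at 21% of its change in bond order. The two forming bonds have made 23% of their change in bond order on average. The structure carries a synchronicity of 0.90 at the transition state, and at the transition state, N5-C2 and N8-C3 are about equally far along. As for the look of the saddle point, the blind forecast that the transition state would be early holds: this is an early transition state.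

You may also ask which way electrons move. Partner A has given up 0.04 e of charge at the transition state, and partner B has taken up 0.04 e of charge at the transition state. The frontier orbitals are the natural place to look next. The calculation places the HOMO of partner A at -6.4 eV at B3LYP-D3(BJ)/def2-SVP and the LUMO of partner B at -1.8 eV at B3LYP-D3(BJ)/def2-SVP. The gap from the HOMO of partner A to the LUMO of partner B at B3LYP-D3(BJ)/def2-SVP, 4.6 eV, is smaller than the gap from the HOMO of partner B to the LUMO of partner A at B3LYP-D3(BJ)/def2-SVP, 6.2 eV.

That brings us to energies, and we need one convention for them: energies are given in electronic energy at ωB97M-V/def2-TZVP//B3LYP-D3(BJ)/def2-SVP in the gas phase and a barrier is counted from the complex of the two partners, unless something else is named. Start with what each partner pays to reach its saddle-point shape. The electronic distortion energy of partner B at B3LYP-D3(BJ)/def2-SVP in the gas phase, 7.0 kcal/mol, is smaller than that of partner A, 16.3 kcal/mol. Bringing the pieces of the balance together, the 16.3 kcal/mol of electronic energy to distort partner A, the 7.0 kcal/mol of electronic energy to distort partner B and the electronic interaction energy of -13.0 kcal/mol between them add up to the barrier of 10.3 kcal/mol in electronic energy above the separated molecules at B3LYP-D3(BJ)/def2-SVP in the gas phase. Does a surrounding medium matter for this barrier? At B3LYP-D3(BJ)/def2-SVP, in electronic energy, the SMD (solvation model based on density) continuum model of acetonitrile in place of the gas phase moves the barrier, counted from the separated molecules, by 0.5 kcal/mol: the two values count as about the same. Then the shape of the path: the path has a single stage. Over the whole step, the calculation arrives at a -73.8 kcal/mol reaction energy at ωB97M-V/def2-TZVP//B3LYP-D3(BJ)/def2-SVP in the gas phase, in electronic energy, between the minima at the two ends of the path.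

Finally, your question about the height of the climb. The calculation answers with a barrier of 20.4 kcal/mol at ωB97M-V/def2-TZVP//B3LYP-D3(BJ)/def2-SVP in the gas phase, in electronic energy, above the complex of the two partners. The blind forecast of 17.0 kcal/mol for the barrier in electronic energy above the complex of the two partners at ωB97M-V/def2-TZVP//B3LYP-D3(BJ)/def2-SVP in the gas phase came out 3.4 kcal/mol too low.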